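The nitrone `CC/[CH:3]=[N+:4](/C)[O-:5]` carries an ethyl group and a hydrogen on C3 and a methyl group on N4, and O5 is its formally negative end. The alkene `CC(=O)O[CH:8]=[CH2:2]` bears an acetoxy group on C8, while C2 is a bare methylene end. The step as drawn is `CC/[CH:3]=[N+:4](/C)[O-:5].CC(=O)O[CH:8]=[CH2:2]>>CC[C@H:3]1[N:4](C)[O:5][CH2:2][C@@H:8]1OC(C)=O`. The step drawn here, read from left to right, is a 1,3-dipolar cycloaddition of a nitrone to an alkene. Two bonds form, C3-C8 and O5-C2, and the product is a five-membered ring of C3, N4, O5, C2 and C8.

The forecaster reasoned that the ester oxygen would raise electron density at C2. That should make C2 the natural site for the nitrone carbon C3. Placing O5 on C2 would then run against that bias. The forecaster judged this channel to be somewhat less favourable than the one with O5 on C8. It reasoned that the barrier should carry this penalty. The forecaster reasoned that converting two pi bonds into two new single bonds should release energy. It thought that lost conjugation at the ester oxygen and a weak oxygen-carbon bond in the ring would trim that release slightly, though it mistook that bond for the ring's weak one, which is the nitrogen-oxygen bond.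

How high is the climb? Unless something else is named, barriers are counted from the separated molecules and given in electronic energy, in the gas phase, at ωB97M-V/def2-TZVP//B3LYP-D3(BJ)/def2-SVP. The calculation finds a barrier of 14.0 kcal/mol above the separated molecules, in electronic energy at ωB97M-V/def2-TZVP//B3LYP-D3(BJ)/def2-SVP in the gas phase. The blind forecast of 19.0 kcal/mol for the barrier in electronic energy above the separated molecules at ωB97M-V/def2-TZVP//B3LYP-D3(BJ)/def2-SVP in the gas phase came out 5.0 kcal/mol too high.

The same saddle point carries other numbers once the kind of energy changes. Zero-point energy comes in with a barrier of 15.4 kcal/mol above the separated molecules, in electronic energy with zero-point energy at ωB97M-V/def2-TZVP//B3LYP-D3(BJ)/def2-SVP in the gas phase. Enthalpy comes next, with a barrier of 14.6 kcal/mol above the separated molecules, in enthalpy at ωB97M-V/def2-TZVP//B3LYP-D3(BJ)/def2-SVP in the gas phase. The step to free energy brings a barrier of 28.6 kcal/mol above the separated molecules, in free energy (harmonic, 1 atm) at ωB97M-V/def2-TZVP//B3LYP-D3(BJ)/def2-SVP in the gas phase. The treatment of low modes after Grimme places the entropy of each vibration between that of a harmonic oscillator and that of a free rotor, closer to the rotor the softer the vibration, while zero-point energy and enthalpy stay harmonic. This treatment gives a barrier of 29.4 kcal/mol above the separated molecules, in free energy (low modes after Grimme, 1 atm) at ωB97M-V/def2-TZVP//B3LYP-D3(BJ)/def2-SVP in the gas phase. A change of standard state brings a barrier of 26.7 kcal/mol above the separated molecules, in free energy (harmonic, 1 M) at ωB97M-V/def2-TZVP//B3LYP-D3(BJ)/def2-SVP in the gas phase and a barrier of 27.5 kcal/mol above the separated molecules, in free energy (low modes after Grimme, 1 M) at ωB97M-V/def2-TZVP//B3LYP-D3(BJ)/def2-SVP in the gas phase.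

The count can also start at the complex that the two partners form. From there the calculation has a barrier of 19.1 kcal/mol above the complex of the two partners, in electronic energy at ωB97M-V/def2-TZVP//B3LYP-D3(BJ)/def2-SVP in the gas phase. The same zero carries a barrier of 22.7 kcal/mol above the complex of the two partners, in free energy (harmonic, 1 atm) at ωB97M-V/def2-TZVP//B3LYP-D3(BJ)/def2-SVP in the gas phase.

The step ends in the ring. The path has a -27.9 kcal/mol reaction energy between the minima at the two ends of the path, in electronic energy at ωB97M-V/def2-TZVP//B3LYP-D3(BJ)/def2-SVP in the gas phase. It also has a -21.9 kcal/mol reaction energy between the minima at the two ends of the path, in electronic energy at B3LYP-D3(BJ)/def2-SVP in the gas phase. The two sides show a -33.0 kcal/mol reaction energy between the separate, relaxed molecules of the two sides, in electronic energy at ωB97M-V/def2-TZVP//B3LYP-D3(BJ)/def2-SVP in the gas phase. The blind forecast of -28.0 kcal/mol for the reaction energy in electronic energy between the separate, relaxed molecules of the two sides at ωB97M-V/def2-TZVP//B3LYP-D3(BJ)/def2-SVP in the gas phase came out 5.0 kcal/mol too high.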